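The bonds to be made and broken in `[CH:8]#[N+:7][O-:9].CC(=O)/[CH:5]=[CH:4]/N(C)C>>CC(=O)[C@@H:5]1[CH:8]=[N:7][O:9][C@H:4]1N(C)C` can be read from the labels. Two bonds form, C8-C5 and O9-C4, and none breaks outright. C8-N7 drops from a triple to a double bond, and C5-C4 drops from a double to a single bond. N7-O9 is drawn as a single bond on both sides of the arrow. The partner `[CH:8]#[N+:7][O-:9]` is a nitrile oxide: a chain of three heavy atoms, C8, N7 and O9, with one hydrogen on C8, a formal positive charge on N7 and a formal negative charge on O9. The partner `CC(=O)/[CH:5]=[CH:4]/N(C)C` carries the double bond C5-C4, with an acetyl group and one hydrogen on C5, and a dimethylamino group and one hydrogen on C4. The two ends of the chain add to the two ends of that double bond: C8 goes to C5, the carbon with the acetyl group, and O9 goes to C4, the carbon with the dimethylamino group. No atom leaves, and every atom of both partners ends up in the product, which makes the reaction an addition. In the product `CC(=O)[C@@H:5]1[CH:8]=[N:7][O:9][C@H:4]1N(C)C` a ring of five closes, running C5, C8, N7, O9, C4 and back to C5, and its one double bond joins C8 and N7. The formal charges on N7 and O9 are gone as drawn. C5 and C4 each go from three neighbours to four and are now stereocentres, and C8 goes from two neighbours to three and keeps its hydrogen. The acetyl group and the dimethylamino group stay intact and take no part in the bond changes. Both new bonds belong to the same step. At the saddle point of that step the reacting atoms form a ring of five atoms, and the carbonyl of the acetyl group is s-cis to the reacting double bond C5-C4.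

No structure was relaxed in a solvent: each number there rests on single points at the gas-phase geometries and is set against the gas phase; energies are electronic, at B3LYP-D3(BJ)/def2-SVP, the barrier counted from the complex of the two partners; 0.5 kcal/mol or less counts as about the same. For this addition the calculation gives a barrier of 20.2 kcal/mol in the gas phase. In acetonitrile the conductor-like model lowers the barrier by 3.5 kcal/mol and SMD lowers it by 3.6 kcal/mol. In toluene the conductor-like model lowers the barrier by 1.7 kcal/mol and SMD lowers it by 1.3 kcal/mol. Acetonitrile leaves the barrier 1.8 kcal/mol below where toluene leaves it, both in the conductor-like model. By charge is meant the IAO charge. The labelled atoms are C8, N7 and O9 of the nitrile oxide and C5 and C4 of the double bond in its partner, with C8-C5 and O9-C4 as the bonds that form, C8-N7 as the bond that drops to a double bond and C5-C4 as the bond that drops to a single bond. At the transition state the labelled atoms bear 0.23 e less charge, signs aside, than at the reactant end of the path. In every 100 steps computed alike whose labelled atoms bear over 0.10 e less charge, signs aside, at the transition state, acetonitrile in the conductor-like model lowers the barrier in 31, raises it in 32 and leaves it about the same in 37: this step belongs to the 31 with the lower barrier; in SMD acetonitrile lowers this step's barrier.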